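Let's begin with what sits on the reacting atoms, and you can read all of it straight from the structures: `CC(C)/[CH:9]=[S+:4]/[O-:3].N#Cc1cccc([C:2]#[CH:1])c1>>CC(C)[C@H:9]1[S:4][O:3][C:2](c2cccc(C#N)c2)=[CH:1]1`. As drawn, from left to right, this step is a 1,3-dipolar cycloaddition of a sulfine (a thiocarbonyl oxide) to an alkyne. This sulfine has two forms, and this step starts from the one with the larger group on carbon across from the oxygen; its barrier and reaction energy count from that form alone.

What does the sulfine bring? C9 carries an isopropyl group and one hydrogen, and it is drawn with a double bond to S4. S4 bears a formal positive charge and is joined to O3, which bears a formal negative charge. And the alkyne? It is a terminal alkyne: C1 carries a hydrogen, while C2 carries a benzene ring that has a cyano group meta to the alkyne.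

Which atoms link up? Two bonds form. C9-C1 is a new bond between the sulfine carbon and the hydrogen-bearing alkyne carbon. O3-C2 is a new bond between the sulfine oxygen and the alkyne carbon that carries the benzene ring. C9-S4 drops to a single bond. C1-C2 drops from a triple bond to a double bond.

What do you find in the product? The drawing shows a five-membered ring that runs S4, O3, C2, C1, C9 and back to S4, and neither formal charge remains. C9 now carries four different substituents, a hydrogen, the isopropyl group, S4 and C1, and the drawing gives it one defined configuration. The C1-C2 double bond lies inside the ring, with the benzene ring on C2, next to O3.

No structure was relaxed in a solvent model: each such model acts on the gas-phase geometries as they are; all barriers rest on electronic energies from B3LYP-D3(BJ)/def2-SVP; each barrier stands above the separated molecules. From the gas phase to a conductor-like polarizable continuum model of toluene this step's barrier goes from 9.3 kcal/mol to 10.2 kcal/mol: the change of medium shifts the barrier by +0.9 kcal/mol. Taking the 695 counted steps of the class together, eight of ten shifts lie from +0.9 kcal/mol to +2.3 kcal/mol, around a median of +1.7 kcal/mol; this step belongs to those counted and lies at the lower edge of that span. Where a further step of this class comes in, the barrier in the conductor-like model of toluene is estimated as the one in the gas phase plus 1.7 kcal/mol, plus or minus 0.8 kcal/mol (so far does the span reach from its median); the margin speaks of the shift alone and leaves open whether the continuum model is right. On the present step 9.3 kcal/mol plus 1.7 kcal/mol comes out at 11.0 kcal/mol, while the conductor-like model of toluene gives 10.2 kcal/mol; the two lie 0.8 kcal/mol apart, inside the margin; with nothing added the gap would be 0.9 kcal/mol. Oxidised sulfur needs a larger basis than def2-SVP. On the same geometries the more reliable ωB97M-V/def2-TZVP gives this step a gas-phase barrier of 20.4 kcal/mol.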